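`Cl[C:7](=[CH2:9])[CH:3]=[O:2].C[C:6](c1ccccc1)=[CH2:1]`

Chlorine sits on C7, which stands between the methylene carbon C9 and the aldehyde carbon C3, and C3 carries the oxygen O2. The other partner has phenyl and methyl on C6, next to its methylene carbon C1. The step as drawn is `Cl[C:7](=[CH2:9])[CH:3]=[O:2].C[C:6](c1ccccc1)=[CH2:1]>>C[C@:6]1(c2ccccc2)[CH2:9][C:7](Cl)=[CH:3][O:2][CH2:1]1`. C9-C6 and O2-C1 form, and C7-C3 rises to a double bond. C9-C7, C3-O2 and C6-C1 each drops to a single bond.

As drawn, from left to right, this step is a hetero-Diels-Alder reaction of a heterodiene with an alkene.

The forecaster reasoned that the aldehyde and the chlorine made the heterodiene poor in electrons. It reasoned that phenyl and methyl raised the highest occupied orbital of the alkene. The forecaster expected this match to keep the barrier down, though both partners would give up conjugation.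

The forecaster thought O2 the most nucleophilic end of the heterodiene. C1 should take the attack, and the forecaster mistakenly thought this would leave a stabilised positive centre at C6, where a nucleophile's attack on C1 would instead build negative charge. The forecaster expected the bond at the substituted C6 to be delayed. O2-C1 should therefore change before C9-C6 along the path. The forecaster expected a single stage with no intermediate. With the partners so well matched, the transition state should be early.

Now the path itself. What follows is electronic energy at B3LYP-D3(BJ)/def2-SVP in the gas phase, with each barrier counted from the complex of the two partners, wherever nothing else is named. The charges are IAO charges and the bond orders are of Wiberg's kind, in the IAO basis. The atoms to watch are C9, C6, O2 and C1: 4% of the way along the stretch of the path in which the bonds change, the electronic energy at B3LYP-D3(BJ)/def2-SVP in the gas phase lies 12.7 kcal/mol above the complex of the two partners; C9-C6 measures 2.62 Å (bond order 0.06), O2-C1 measures 2.41 Å (0.07).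

In how many stages does the path run? The blind forecast that the path would run in one stage holds: the path has a single stage.

Where on the way does the transition state lie? 51% of the stretch of the path in which the bonds change lies before the transition state. The blind forecast that the transition state would be early does not hold: the two forming bonds have made 43% of their change in bond order at the transition state, on average: by that measure (under 40% early, over 60% late) it is central; where it lies on the way, in per cent of the stretch, is another measure.

How high does the path go? One answer is a barrier that comes to 31.8 kcal/mol above the complex of the two partners, in electronic energy at ωB97M-V/def2-TZVP//B3LYP-D3(BJ)/def2-SVP in the gas phase. The path's own answer is a barrier that comes to 27.2 kcal/mol above the complex of the two partners, in electronic energy at B3LYP-D3(BJ)/def2-SVP in the gas phase. The blind forecast of 16.0 kcal/mol for the barrier in electronic energy above the complex of the two partners at B3LYP-D3(BJ)/def2-SVP in the gas phase was 11.2 kcal/mol too low.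

Do C9-C6 and O2-C1 change one after the other? The blind forecast that O2-C1 would change before C9-C6 along the path does not hold: along the path C9-C6 and O2-C1 change together. In the calculation, C9-C6 has made half of its change by 55% of the stretch of the path in which the bonds change, and O2-C1 has made half of its change by 56% of that stretch.

Look then at C9-C6 and O2-C1 once more: 76% of the way along the stretch of the path in which the bonds change, the electronic energy at B3LYP-D3(BJ)/def2-SVP in the gas phase lies 15.7 kcal/mol above the complex of the two partners; C9-C6 measures 1.84 Å (bond order 0.77), O2-C1 measures 1.77 Å (0.73). The point at 76% of that stretch is not the path's end: its energy stands 35.1 kcal/mol above the minimum at the product end of the path. The step shows a -19.4 kcal/mol reaction energy between the minima at the two ends of the path, in electronic energy at B3LYP-D3(BJ)/def2-SVP in the gas phase.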